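What paths lie open when the diene `Cl/[CH:9]=[CH:7]/[CH:6]=[CH2:3]` meets the dienophile `O=C[C:4](F)=[CH2:8]`, how high are their barriers, and what sets their transition states apart?

The diene has chlorine on its terminal carbon C9, which is doubly bonded to C7. C7 is joined to C6, and C6 is doubly bonded to C3, an unsubstituted methylene end. On the dienophile, C4 bears both fluorine and the formyl group, and it is doubly bonded to C8, again a methylene end. The two diene ends can meet the two dienophile carbons in two ways. The meta paths form C3-C4 and C9-C8, as drawn for the exo meta path: `Cl/[CH:9]=[CH:7]/[CH:6]=[CH2:3].O=C[C:4](F)=[CH2:8]>>O=C[C@:4]1(F)[CH2:3][CH:6]=[CH:7][C@@H:9](Cl)[CH2:8]1`. The ortho paths form C3-C8 and C9-C4, as drawn for the exo ortho path: `Cl/[CH:9]=[CH:7]/[CH:6]=[CH2:3].O=C[C:4](F)=[CH2:8]>>O=C[C@@:4]1(F)[C@H:9](Cl)[CH:7]=[CH:6][CH2:3][CH2:8]1`. Each pairing comes as an endo and an exo path, named by the formyl group: endo if it points towards the diene's two inner carbons, exo if it points away from them. At each transition state the reacting atoms form a ring of six atoms. In each product C6-C7 rises to a double bond, while C3-C6, C7-C9 and C4-C8 drop to single bonds.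

The forecaster reasoned that the chlorine on C9 would feed lone-pair density into the diene and make C3 the more nucleophilic end. It reasoned that the formyl group on C4 would draw density away from C8 and give C8 the largest coefficient of the empty orbital. The forecaster argued that C3 with C8 and C9 with C4 would therefore be the best-matched pairing, and that the meta paths should lie clearly above the ortho paths. The forecaster judged that the formyl group should accept stabilizing overlap with C6 and C7 in the endo orientation. The forecaster expected that the barriers would rise in the order endo ortho, exo ortho, endo meta, exo meta.

Unless something else is named, barriers are counted from the separated molecules and given in electronic energy, in the gas phase, at ωB97M-V/def2-TZVP//B3LYP-D3(BJ)/def2-SVP. As to the four paths, the blind forecast that the barriers would rise in the order the endo ortho path, the exo ortho path, the endo meta path and the exo meta path stays open: the calculation does not settle it: in rising order of the barrier in electronic energy above the separated molecules at ωB97M-V/def2-TZVP//B3LYP-D3(BJ)/def2-SVP in the gas phase: the endo ortho path, 17.5 kcal/mol, and the endo meta path, 18.0 kcal/mol, and the exo meta path, 18.1 kcal/mol, and the exo ortho path, 18.2 kcal/mol, about the same. For the two endo paths, the barrier in electronic energy above the separated molecules at ωB97M-V/def2-TZVP//B3LYP-D3(BJ)/def2-SVP in the gas phase of the endo ortho path and that of the endo meta path lie 0.5 kcal/mol apart, which counts as about the same. The endo ortho path and the endo meta path lie too close to name a winner. All four barriers span a range of 0.7 kcal/mol between the lowest and the highest value of the barrier in electronic energy above the separated molecules at ωB97M-V/def2-TZVP//B3LYP-D3(BJ)/def2-SVP in the gas phase in the series.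

Next come the transition states themselves. The bond orders are of Wiberg's kind, in the IAO basis and the charges are IAO charges, at B3LYP-D3(BJ)/def2-SVP. The transition state is early in all four paths.

Take the meta pairing. C3-C4 at the transition state of the endo meta path, 2.43 Å, is longer than C9-C8, 2.09 Å, and C9-C8 at the transition state of the exo meta path, 2.10 Å, is shorter than C3-C4, 2.43 Å. In terms of bond progress, at the transition state of the endo meta path, C9-C8 is further along than C3-C4, and C9-C8 is further along than C3-C4 at the transition state of the exo meta path.

The ortho pairing has its own pair of forming bonds. C3-C8 at the transition state of the endo ortho path, 2.00 Å, is shorter than C9-C4, 2.66 Å, and C9-C4 at the transition state of the exo ortho path, 2.65 Å, is longer than C3-C8, 2.01 Å. Here too the two bonds differ in progress: at the transition state of the endo ortho path, C3-C8 is further along than C9-C4, and at the transition state of the exo ortho path, C3-C8 is further along than C9-C4.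

Turning to charges, in rising order of the charge on C9 at the transition state: the endo ortho path, -0.15 e, and the exo ortho path, -0.14 e, about the same; the endo meta path, -0.11 e, and the exo meta path, -0.11 e, about the same. On the dienophile carbons, the calculation has 0.22 e on C4 at the transition state of the endo ortho path and -0.27 e on C8. The matching atoms carry 0.23 e on C4 at the transition state of the endo meta path and -0.28 e on C8.

What remains is the energy of each closed ring. The products come to a reaction energy of -48.4 kcal/mol in electronic energy between the separate, relaxed molecules of the two sides at ωB97M-V/def2-TZVP//B3LYP-D3(BJ)/def2-SVP in the gas phase on the exo meta path. Beside it stands a reaction energy of -49.4 kcal/mol in electronic energy between the separate, relaxed molecules of the two sides at ωB97M-V/def2-TZVP//B3LYP-D3(BJ)/def2-SVP in the gas phase on the endo meta path. Next comes a reaction energy of -47.7 kcal/mol in electronic energy between the separate, relaxed molecules of the two sides at ωB97M-V/def2-TZVP//B3LYP-D3(BJ)/def2-SVP in the gas phase on the exo ortho path. Then comes a reaction energy of -47.2 kcal/mol in electronic energy between the separate, relaxed molecules of the two sides at ωB97M-V/def2-TZVP//B3LYP-D3(BJ)/def2-SVP in the gas phase on the endo ortho path.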